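Problem as set: take the step `C=[N:8][CH2:3][CH:5](O)[OH:4]>>C=[N:8][CH:5](O)[CH2:3][OH:4]`. How high is the barrier, and where along the path does the transition state sit? Convention for the answer: what follows is electronic energy at B3LYP-D3(BJ)/def2-SVP in the gas phase wherever nothing else is named, with each barrier counted from the minimum at the reactant end of the path.

Solution. Start with the drawing. N8 sits on C3, and O4 is one of two hydroxyl oxygens on C5. In the product the two groups have swapped carbons. So C5-N8 forms and C3-O4 forms, while C5-O4 breaks and C3-N8 breaks. The link between C3 and C5 is drawn the same on both sides. The reacting atoms C3, C5, N8 and O4 make a ring of four atoms at the saddle point.

What to think before any numbers? The forecaster pictured both migrating atoms bridging the two carbons at once, each only weakly bound to either carbon. It reasoned that such a four-centre exchange should be costly. The forecaster thought the lone pair on N8 and the second hydroxyl group on C5 would ease the cost somewhat. For the geometry it expected each migrating atom to sit about midway between its two carbons. The forecaster argued that C5-O4 should be stretched a little less than C5-N8, since it judged oxygen the smaller atom and thought the neighbouring hydroxyl group would still support that bond.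

Now the height of the climb. The computed path has a barrier of 99.8 kcal/mol in electronic energy above the minimum at the reactant end of the path at B3LYP-D3(BJ)/def2-SVP in the gas phase. The blind forecast of 62.0 kcal/mol for the barrier in electronic energy above the minimum at the reactant end of the path at B3LYP-D3(BJ)/def2-SVP in the gas phase was 37.8 kcal/mol too low.

Next, the geometry of the ring. The optimised saddle point shows C5-N8 at 2.35 Å and C3-O4 at 1.90 Å and C5-O4 at 2.05 Å and C3-N8 at 2.11 Å at the transition state. On the nitrogen side, the forecast of 1.95 Å for C5-N8 was 0.40 Å too short. For the oxygen leaving C5: the forecast of 1.90 Å for C5-O4 was 0.15 Å too short, which counts as a hit.

How far have the bonds got? A note on definitions: the charges are IAO charges and the bond orders are of Wiberg's kind, in the IAO basis. By that count C5-O4 stands at 72% of its change in bond order at the transition state, and C5-N8 stands at 20% of its change in bond order. Over the whole ring, the four forming and breaking bonds have made 50% of their change in bond order on average.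

The answer: a barrier of 99.8 kcal/mol in electronic energy above the minimum at the reactant end of the path at B3LYP-D3(BJ)/def2-SVP in the gas phase; a central transition state.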